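`C[C@H:8]1[CH2:2][C@H:5]2OC[C@@H:9]12`

A methyl group sits on C8 and an ether oxygen on C5 in the reactant of `C[C@H:8]1[CH2:2][C@H:5]2OC[C@@H:9]12>>C/[CH:8]=[CH:9]\CO[CH:5]=[CH2:2]`. In this step two carbon-carbon bonds break and two carbon-carbon single bonds become double bonds; the steps of its class, steps that start from one molecule, taken from two public data sets and computed anew, all share this pattern of bonds between the same elements. Membership goes by the changing bonds and by which of them share an atom, not by what else the molecule bears; the largest member has 10 non-hydrogen atoms. The reactant is a fused bicyclic ether with six ring atoms. A four-membered carbocycle, running C8, C2, C5, C9, shares the C5-C9 bond with an oxetane ring, whose other two members are the oxygen and a methylene carbon. C2 is the methylene group of the carbocycle and stands between C8 and C5. C8 carries the methyl group and one hydrogen. C5 carries the ring oxygen and one hydrogen. C9 carries the oxetane methylene carbon and one hydrogen. C8, C5 and C9 are drawn as stereocentres. The C8-C2 bond breaks, which opens the carbocycle, and the C5-C9 bond breaks, which opens the oxetane ring at the fusion. The product is an open-chain vinyl ether with two new double bonds. C8-C9 is drawn cis, with the methyl group on C8 and the oxygen-bearing methylene carbon on C9. In C2-C5, C5 bears the ether oxygen and C2 is a terminal methylene group. Electronic energies in the gas phase, barriers from the minimum at the reactant end of the path; both levels on geometries from B3LYP-D3(BJ)/def2-SVP. At B3LYP-D3(BJ)/def2-SVP this step's barrier is 74.2 kcal/mol, at ωB97M-V/def2-TZVP 76.5 kcal/mol: a move by +2.3 kcal/mol. Over 67 steps of the class, computed alike, that change has a median of +4.6 kcal/mol; its middle eight tenths run from +2.3 kcal/mol to +6.7 kcal/mol: this step lies at the lower edge of that span. For a next step computed alike expect the barrier at ωB97M-V/def2-TZVP within 2.3 kcal/mol of its barrier at B3LYP-D3(BJ)/def2-SVP plus the class's median: the sum lay that near in eight of ten or more of the steps counted. Taken as it is, this step's barrier at B3LYP-D3(BJ)/def2-SVP misses the one at ωB97M-V/def2-TZVP by 2.3 kcal/mol; the class's median added gives a sum of 78.8 kcal/mol, 2.3 kcal/mol away: within the allowance. The 67 steps counted include this step.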